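Exam question: which bonds change when the two molecules of this reaction combine, where on the path does the transition state lie, and how high is the barrier?

The reaction as drawn is `[CH:7]#[N+:2][NH-:3].CCC(=O)/[CH:1]=[CH:6]/C>>CCC(=O)[C@H:1]1[CH:7]=[N:2][NH:3][C@@H:6]1C`. One molecule, `[CH:7]#[N+:2][NH-:3]`, has C7 carrying one hydrogen and a triple bond to N2, and N2 bears the formal positive charge. N2 is joined to N3, which carries one hydrogen and the formal negative charge. The other molecule, `CCC(=O)/[CH:1]=[CH:6]/C`, has a double bond between C1 and C6. C1 carries a hydrogen and a carbonyl group whose carbon also holds an ethyl group, and C6 carries a hydrogen and a methyl group.

The step drawn here, read from left to right, is a 1,3-dipolar cycloaddition of a nitrile imine to an alkene.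

Two bonds form, C7-C1 and N3-C6. The drawn product holds a ring of five atoms, namely C1, C7, N2, N3 and C6, with the carbonyl group still on C1 and the methyl group still on C6. C1-C6 drops to a single bond. C7-N2 is drawn triple on the left of the arrow and double on the right.

Two conventions apply from here on. Unless something else is named, an energy here is an electronic energy at B3LYP-D3(BJ)/def2-SVP in the gas phase and a barrier is counted from the complex of the two partners. Throughout, by bond order is meant the Wiberg bond order in the IAO basis. The path has a single stage.

The atoms to watch are C7 with C1 and N3 with C6. In the calculation, the point at 3% of the stretch of the path in which the bonds change has an electronic energy at B3LYP-D3(BJ)/def2-SVP in the gas phase of 6.2 kcal/mol above the complex of the two partners, with 2.78 Å for C7-C1 (bond order 0.05), 2.60 Å for N3-C6 (0.07).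

Where does the transition state lie? 36% of the stretch of the path in which the bonds change lies before the transition state. At the transition state the reacting atoms form a ring of five atoms, and the carbonyl group on C1 is s-cis: its oxygen lies on the same side of its bond to C1 as the double bond C1-C6.

How high does the energy stand there? The saddle point comes with an 11.1 kcal/mol barrier at B3LYP-D3(BJ)/def2-SVP in the gas phase, in electronic energy, above the complex of the two partners, and the calculation also gives an 11.9 kcal/mol barrier at ωB97M-V/def2-TZVP//B3LYP-D3(BJ)/def2-SVP in the gas phase, in electronic energy, above the complex of the two partners.

How far have the two forming bonds come at the saddle point? Early or late is judged here by the bond orders: on average the two forming bonds have come 26% of their way at the transition state (early under 40%, late over 60%), which makes it early; the place on the way, in per cent of the stretch, is a second measure.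

Then the same two pairs of atoms, C7 with C1 and N3 with C6, come back into view: on the computed path, the point at 50% of the stretch of the path in which the bonds change has an electronic energy at B3LYP-D3(BJ)/def2-SVP in the gas phase of 8.5 kcal/mol above the complex of the two partners, with 2.25 Å for C7-C1 (bond order 0.39), 2.09 Å for N3-C6 (0.46).

The point at 50% of that stretch is not the path's end: its energy stands 58.9 kcal/mol above the minimum at the product end of the path. The step as drawn carries a reaction energy of -50.4 kcal/mol at B3LYP-D3(BJ)/def2-SVP in the gas phase, in electronic energy, between the minima at the two ends of the path.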